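`COC(=O)[C:11]1=[C:6](OC(C)=O)[C@H:2]2[CH:5]=[CH:1][C@@H:3]1[CH2:8][CH2:9]2`

A: The ester group sits on C11 and the acetoxy group on C6. C11 is bonded to the bridgehead C3 and C6 to the bridgehead C2, so both groups stand next to the carbons that carry the two-carbon bridge C8-C9.

B: And the step as drawn?

A: It runs `COC(=O)[C:11]1=[C:6](OC(C)=O)[C@H:2]2[CH:5]=[CH:1][C@@H:3]1[CH2:8][CH2:9]2>>COC(=O)[c:11]1[c:6](OC(C)=O)[cH:2][cH:5][cH:1][cH:3]1.[CH2:8]=[CH2:9]`.

B: Which bonds go?

A: C2-C9 and C3-C8 break. C8-C9 rises to a double bond. That bridge leaves as `C=C`. What stays behind is `COC(=O)c1ccccc1OC(C)=O`, with the ester and acetoxy groups on neighbouring ring carbons. As drawn, from left to right, this step is a retro-Diels-Alder loss of an alkene from a bicyclooctadiene to an arene.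

B: What would one expect from these structures, before any energy comes in?

A: The forecaster reasoned that the new benzene ring would outweigh the trade of two sigma bonds for the one pi bond of ethylene. It expected a clearly negative reaction energy.

B: And the barrier?

A: The forecaster mistook the breaking bridge bonds, which are saturated but doubly allylic, for unactivated bonds, and judged that they would need forcing conditions. It thought partial ring formation on the way up would help only a little. It reasoned that the ester and acetoxy groups should lower the barrier slightly against the parent hydrocarbon.

B: What energies do we work with from here on?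

A: The level is ωB97M-V/def2-TZVP//B3LYP-D3(BJ)/def2-SVP in the gas phase and the energies are given in electronic energy, unless something else is named; a barrier is counted from the reactant at its lowest located minimum.

B: How high is the climb, then?

A: The calculation arrives at a barrier in electronic energy above the reactant at its lowest located minimum at ωB97M-V/def2-TZVP//B3LYP-D3(BJ)/def2-SVP in the gas phase that comes to 35.3 kcal/mol.

B: And the forecast for it?

A: The blind forecast of 32.0 kcal/mol for the barrier in electronic energy above the reactant at its lowest located minimum at ωB97M-V/def2-TZVP//B3LYP-D3(BJ)/def2-SVP in the gas phase lies 3.3 kcal/mol under the calculated value.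

B: Keep the geometries and change the level: what becomes of that number?

A: With the saddle point and the minima on both sides kept as optimised at B3LYP-D3(BJ)/def2-SVP, the barrier in electronic energy above the reactant at its lowest located minimum in the gas phase comes to 28.7 kcal/mol at B3LYP-D3(BJ)/def2-SVP, 28.5 kcal/mol at B3LYP-D3(BJ)/6-31G(d), 34.0 kcal/mol at M06-2X/6-31G(d), 37.8 kcal/mol at ωB97X-D/def2-SVP and 35.3 kcal/mol at ωB97M-V/def2-TZVP.

B: Take the shifts one at a time.

A: Set against B3LYP-D3(BJ)/def2-SVP, B3LYP-D3(BJ)/6-31G(d)//B3LYP-D3(BJ)/def2-SVP moves the barrier, counted from the reactant at its lowest located minimum, by 0.2 kcal/mol, which counts as about the same, both in electronic energy in the gas phase.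

B: The next one?

A: Set against B3LYP-D3(BJ)/def2-SVP, M06-2X/6-31G(d)//B3LYP-D3(BJ)/def2-SVP raises the barrier, counted from the reactant at its lowest located minimum, by 5.3 kcal/mol, both in electronic energy in the gas phase.

B: And the remaining one?

A: Set against B3LYP-D3(BJ)/def2-SVP, ωB97X-D/def2-SVP//B3LYP-D3(BJ)/def2-SVP raises the barrier, counted from the reactant at its lowest located minimum, by 9.1 kcal/mol, both in electronic energy in the gas phase.

B: Where does the step lead?

A: The path closes with a 1.3 kcal/mol reaction energy in electronic energy between the minima at the two ends of the path at ωB97M-V/def2-TZVP//B3LYP-D3(BJ)/def2-SVP in the gas phase. The geometry's own level records a -4.1 kcal/mol reaction energy in electronic energy between the minima at the two ends of the path at B3LYP-D3(BJ)/def2-SVP in the gas phase. The calculation also holds a 4.8 kcal/mol reaction energy in electronic energy between the separate, relaxed molecules of the two sides at ωB97M-V/def2-TZVP//B3LYP-D3(BJ)/def2-SVP in the gas phase. As for that last value, the blind forecast of -12.0 kcal/mol for the reaction energy in electronic energy between the separate, relaxed molecules of the two sides at ωB97M-V/def2-TZVP//B3LYP-D3(BJ)/def2-SVP in the gas phase lies 16.8 kcal/mol under the calculated value.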